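`CCOC(=O)c1cc[c:9](-[c:6]2[n:3][o:7][c:1](=O)[o:4]2)cn1`

The ring carbon C6 of the five-membered dioxazolone is bonded to N3 and O4 and carries the pyridine ring through its bond to C9. N3 is joined to O7, and O7 and O4 both end on C1, the carbonyl carbon of the ring. The ester group stands on the pyridine carbon next to the ring nitrogen. The step as drawn is `CCOC(=O)c1cc[c:9](-[c:6]2[n:3][o:7][c:1](=O)[o:4]2)cn1>>CCOC(=O)c1cc[c:9]([N:3]=[C:6]=[O:4])cn1.O=[C:1]=[O:7]`. As drawn, from left to right, this step is a loss of carbon dioxide from a dioxazolone to an isocyanate (the Lossen type). Read from the two sides, C9-N3 forms, and C9-C6, N3-O7 and C1-O4 break. C1 leaves with O7 as carbon dioxide, and C6 keeps N3 and O4 in the isocyanate.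

From the structures one would expect the weak nitrogen-oxygen bond to make the ring labile. The forecaster reasoned that such a concerted process would need an organised transition state. It reasoned that the pyridine ring would be electron-poor and would give the migrating carbon weak assistance. That weak assistance should push the barrier up. The forecaster expected a large driving force from the release of carbon dioxide, the loss of the weak nitrogen-oxygen bond and the two cumulated double bonds of the isocyanate.

The level is ωB97M-V/def2-TZVP//B3LYP-D3(BJ)/def2-SVP in the gas phase and the energies are given in electronic energy, unless something else is named; a barrier is counted from the reactant at its lowest located minimum. The calculation places the saddle point at a 44.7 kcal/mol barrier in electronic energy above the reactant at its lowest located minimum at ωB97M-V/def2-TZVP//B3LYP-D3(BJ)/def2-SVP in the gas phase. The blind forecast of 37.0 kcal/mol for the barrier in electronic energy above the reactant at its lowest located minimum at ωB97M-V/def2-TZVP//B3LYP-D3(BJ)/def2-SVP in the gas phase was 7.7 kcal/mol too low. The same saddle point also carries a 44.5 kcal/mol barrier in electronic energy above the minimum at the reactant end of the path at ωB97M-V/def2-TZVP//B3LYP-D3(BJ)/def2-SVP in the gas phase.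

Other levels can be applied to the same geometries, and the barrier in electronic energy above the reactant at its lowest located minimum in the gas phase, always with the saddle point and the minima on both sides as optimised at B3LYP-D3(BJ)/def2-SVP, comes to 42.2 kcal/mol at B3LYP-D3(BJ)/def2-SVP, 41.4 kcal/mol at B3LYP-D3(BJ)/6-31G(d), 49.9 kcal/mol at PBE0-D3(BJ)/def2-SVP, 42.8 kcal/mol at ωB97X-D/6-311+G(d,p) and 44.7 kcal/mol at ωB97M-V/def2-TZVP. Set against the level of the geometry, going from B3LYP-D3(BJ)/def2-SVP to B3LYP-D3(BJ)/6-31G(d)//B3LYP-D3(BJ)/def2-SVP, in electronic energy in the gas phase, moves the barrier, counted from the reactant at its lowest located minimum, by 0.8 kcal/mol, which counts as about the same. Likewise, going from B3LYP-D3(BJ)/def2-SVP to ωB97X-D/6-311+G(d,p)//B3LYP-D3(BJ)/def2-SVP, in electronic energy in the gas phase, moves the barrier, counted from the reactant at its lowest located minimum, by 0.6 kcal/mol, which counts as about the same. In the remaining comparison, going from B3LYP-D3(BJ)/def2-SVP to PBE0-D3(BJ)/def2-SVP//B3LYP-D3(BJ)/def2-SVP, in electronic energy in the gas phase, raises the barrier, counted from the reactant at its lowest located minimum, by 7.7 kcal/mol.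

Continuum models of two solvents come last. Going from the gas phase to a conductor-like polarizable continuum model of acetonitrile at B3LYP-D3(BJ)/def2-SVP, in electronic energy, moves the barrier, counted from the reactant at its lowest located minimum, by 0.2 kcal/mol, which counts as about the same, and going from the gas phase to the SMD (solvation model based on density) continuum model of acetonitrile at B3LYP-D3(BJ)/def2-SVP, in electronic energy, moves the barrier, counted from the reactant at its lowest located minimum, by 0.1 kcal/mol, which counts as about the same. Going from the gas phase to a conductor-like polarizable continuum model of toluene at B3LYP-D3(BJ)/def2-SVP, in electronic energy, moves the barrier, counted from the reactant at its lowest located minimum, by 0.1 kcal/mol, which counts as about the same, and going from the gas phase to the SMD (solvation model based on density) continuum model of toluene at B3LYP-D3(BJ)/def2-SVP, in electronic energy, moves the barrier, counted from the reactant at its lowest located minimum, by 0.2 kcal/mol, which counts as about the same.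

The step leads to the isocyanate and carbon dioxide. It closes with a -42.3 kcal/mol reaction energy in electronic energy between the minima at the two ends of the path at ωB97M-V/def2-TZVP//B3LYP-D3(BJ)/def2-SVP in the gas phase. Its end points also carry a -47.7 kcal/mol reaction energy in electronic energy between the minima at the two ends of the path at B3LYP-D3(BJ)/def2-SVP in the gas phase. Next comes a -39.6 kcal/mol reaction energy in electronic energy between the separate, relaxed molecules of the two sides at ωB97M-V/def2-TZVP//B3LYP-D3(BJ)/def2-SVP in the gas phase. The blind forecast of -55.0 kcal/mol for the reaction energy in electronic energy between the separate, relaxed molecules of the two sides at ωB97M-V/def2-TZVP//B3LYP-D3(BJ)/def2-SVP in the gas phase was 15.4 kcal/mol too low.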